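The bonds you have to make and change can be read off `[N-:4]=[N+:7]=[O:1].CC(C)C[CH:2]=[C:3](C)C>>CC(C)C[C@@H:2]1[N:4]=[N:7][O:1][C:3]1(C)C`: O1-C3 forms, N4-C2 forms, O1-N7 drops to a single bond, and C3-C2 drops to a single bond. As drawn, from left to right, this step is a 1,3-dipolar cycloaddition of nitrous oxide to an alkene. What are you looking at on the left? Nitrous oxide is a chain of three atoms, N4, N7 and O1, with N7 in the middle and double bonds on both sides of it as drawn; N4 carries the formal negative charge and N7 the formal positive one. Its partner is an open-chain alkene of eight carbons, with its double bond between C2 and C3. What sits at those two carbons? C3, the carbon that takes O1, bears two methyl groups; C2, the carbon that takes N4, bears one hydrogen and an isobutyl group. And on the right? You have one molecule, a ring of five atoms, which runs C2, N4, N7, O1, C3. The ring holds one double bond, between the two nitrogens, and the drawn product carries no formal charge. C2 is a stereocentre there, drawn with one configuration. The geometries come from B3LYP-D3(BJ)/def2-SVP and stay the same at both levels; each reaction energy is taken between the separate, relaxed molecules of the two sides; the comparison is of electronic energies in the gas phase. This step's reaction energy is -12.1 kcal/mol at M06-2X/def2-TZVP and -14.7 kcal/mol at ωB97M-V/def2-TZVP: a shift of -2.6 kcal/mol. In this class, with 152 steps counted, the median shift is -2.5 kcal/mol and eight of ten fall between -3.0 kcal/mol and -1.8 kcal/mol; among those counted, this step lies inside that span. Given a further step of the class, the reaction energy at ωB97M-V/def2-TZVP is estimated as the one at M06-2X/def2-TZVP less 2.5 kcal/mol, usually to within 0.7 kcal/mol, as far as that span reaches from the median; the margin is on the shift between the two levels alone, not on how accurate either level is. Applied to this step, the rule turns -12.1 kcal/mol into -14.6 kcal/mol (less 2.5 kcal/mol); the calculation at ωB97M-V/def2-TZVP has -14.7 kcal/mol; the two values lie 0.1 kcal/mol apart, inside the margin.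

How often such an estimate holds was counted on some computed cases of the class; for further cases it may hold less often.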